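`C[C:5](C)=[N+:7]=[N-:8].CC[CH:9]=[C:6](C)C>>CC[C@H:9]1[N:8]=[N:7][C:5](C)(C)[C:6]1(C)C`

`C[C:5](C)=[N+:7]=[N-:8].C[C:6](C)=[CH:9]CC#N>>C[C:5]1(C)[N:7]=[N:8][C@@H:9](CC#N)[C:6]1(C)C`

Read from left to right, both reactions drawn here are of one class: each is a 1,3-dipolar cycloaddition of a diazo compound to an alkene.

The single change between the two structures is the group on C9: an ethyl group in the ethyl member, a cyanomethyl group in the cyanomethyl member. C9 is an alkene carbon that gains a bond, so the group stands directly on a reacting atom. In the cyanomethyl member a methylene links C9 to the cyano group, and that carbon-nitrogen triple bond is drawn unchanged in the product. The rest of the drawing is common to both members. The diazo compound carries two methyl groups on C5, with N7 as its central nitrogen and N8 as its terminal nitrogen. The alkene joins C9, which bears one hydrogen, to C6, which bears two methyl groups. Two bonds form: C5-C6 and N8-C9. The C5-N7 bond drops to a single bond, and C6-C9 drops to a single bond; no bond breaks as drawn. Each product is a ring of five atoms, C5, C6, C9, N8 and N7, with a double bond between the two nitrogens and two methyl groups on each of C5 and C6. C9 keeps its hydrogen and its group and is drawn as a stereocentre.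

Which barrier is the lower is said only for gaps over 1.0 kcal/mol; a barrier means, for both members, the height above the separated molecules; the barriers are given at B3LYP-D3(BJ)/def2-SVP, in the gas phase, all of them; both kinds of energy rest on the geometries computed at B3LYP-D3(BJ)/def2-SVP, and the harmonic frequencies are computed there too; to get the zero-point-corrected energy, the harmonic vibrations' zero-point energy is added to the electronic energy.

The ethyl member's barrier stands at 14.1 kcal/mol and the cyanomethyl member's at 10.6 kcal/mol in electronic energy: the two lie 3.5 kcal/mol apart, and the cyanomethyl member has the lower barrier.

The ethyl member comes to a barrier of 15.8 kcal/mol in the zero-point-corrected energy, the cyanomethyl member to one of 12.5 kcal/mol; the gap is 3.3 kcal/mol, and the lower barrier is the cyanomethyl member's.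

Going from electronic energy to the zero-point-corrected energy, the barrier of the ethyl member moves by +1.7 kcal/mol, that of the cyanomethyl member by +1.9 kcal/mol; the gap between the two, counted as the cyanomethyl member's barrier less the ethyl member's, changes from -3.5 kcal/mol to -3.3 kcal/mol, by 0.2 kcal/mol.

For the 144 pairs counted in this class, which 164 reactions make up, the same change of the kind of energy moves a barrier by 1.9 kcal/mol in the median and a pair's gap by 0.2 kcal/mol, sizes without sign; eight of ten gaps move by 0.3 kcal/mol or less; 120 of the pairs have a gap that is called in electronic energy: in the zero-point-corrected energy the order is kept in 120 of these, turned round in none and too close to call in none; this pair is among those counted.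

Should a further pair of this class come up, the gap in electronic energy carries over to the zero-point-corrected energy as it is, within 0.3 kcal/mol in eight cases of ten; the barriers themselves move at least twice as far: 1.9 kcal/mol in the median against 0.2 kcal/mol; what is counted is what the change of the kind of energy does to a pair's gap, not the error of the harmonic treatment.

Here the gap moves by 0.2 kcal/mol, which is within the allowance of 0.3 kcal/mol; the cyanomethyl member has the lower barrier in electronic energy and in the zero-point-corrected energy alike: the order holds.

How often such an estimate holds was counted on some computed cases of the class; for further cases it may hold less often.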